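What happens at the four transition states when these two molecules join, and how high is each barrier?

Let us go slowly and begin with the drawings. One molecule is `COC(=O)C[N+:7](=[CH2:1])[O-:3]`. C1 is a bare methylene end, double-bonded to N7. N7 bears a positive formal charge, and it carries O3, with its negative formal charge, and a methylene group that leads to the methyl ester. The other molecule is `CC(=O)N[CH:4]=[CH2:5]`. C4 carries the acetamido group through its nitrogen, and C5 is a bare methylene end, double-bonded to C4. So the dipole has a carbon at one end and an oxygen at the other, and the alkene has one substituted carbon and one bare one.

That gives a fork. One way of joining them is drawn here: `COC(=O)C[N+:7](=[CH2:1])[O-:3].CC(=O)N[CH:4]=[CH2:5]>>COC(=O)C[N:7]1[CH2:1][CH2:5][C@@H:4](NC(C)=O)[O:3]1`. C1-C5 and O3-C4 are the new bonds, and the substituted carbon ends up on oxygen, in `COC(=O)C[N:7]1[CH2:1][CH2:5][C@@H:4](NC(C)=O)[O:3]1`. The exo substituted carbon at oxygen path forms those two bonds as well, and its product is drawn as `COC(=O)C[N:7]1[CH2:1][CH2:5][C@H:4](NC(C)=O)[O:3]1`. The other two paths form C1-C4 and O3-C5 and put the substituted carbon next to C1, giving `COC(=O)C[N:7]1[CH2:1][C@H:4](NC(C)=O)[CH2:5][O:3]1` on the endo side and `COC(=O)C[N:7]1[CH2:1][C@@H:4](NC(C)=O)[CH2:5][O:3]1` on the exo side. In both pairs the endo and exo products are drawn as mirror images, but the drawn configuration at C4 is arbitrary, and each path gives both enantiomers. On every path C1-N7 drops to a single bond, C4-C5 drops to a single bond, and the reacting atoms form a ring of five atoms at the transition state.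

From the structures, the forecaster reasoned that the amide nitrogen would feed its lone pair into the double bond. It reasoned that C5 would carry the largest frontier coefficient and that C1 would be its best match. It thought that C4 could best bear partial positive character, with O3 reaching that carbon. The forecaster expected that the two paths with the substituted carbon at oxygen would have lower barriers than the two with it at carbon. In each pair the acetamido group was thought to get in the way of the ester-bearing methylene on the endo side. The forecaster judged that exo would lie below endo in both pairs.

What follows is electronic energy at ωB97M-V/def2-TZVP on geometries from B3LYP-D3(BJ)/def2-SVP in the gas phase, with each barrier counted from the separated molecules, wherever nothing else is named. On the order of the four barriers: the blind forecast that the barriers would rise in the order the exo substituted carbon at oxygen path, the endo substituted carbon at oxygen path, the exo substituted carbon at carbon path and the endo substituted carbon at carbon path does not hold: in rising order of the barrier in electronic energy above the separated molecules at ωB97M-V/def2-TZVP//B3LYP-D3(BJ)/def2-SVP in the gas phase: the endo substituted carbon at oxygen path, 9.2 kcal/mol, and the exo substituted carbon at oxygen path, 9.2 kcal/mol, about the same; the endo substituted carbon at carbon path, 10.9 kcal/mol; the exo substituted carbon at carbon path, 14.3 kcal/mol.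

Now follow the paths to their transition states. By bond order is meant the Wiberg bond order in the IAO basis, by charge the IAO charge, at B3LYP-D3(BJ)/def2-SVP. Begin with the pair that joins the substituted carbon to oxygen. Here C1-C5 has covered 44% of the way to its product bond order at the transition state of the endo substituted carbon at oxygen path, while O3-C4 has covered 28% of the way to its product bond order. At the transition state of the endo substituted carbon at oxygen path, C1-C5 is further along than O3-C4, and the transition state of the endo substituted carbon at oxygen path is early. Its exo partner comes next: C1-C5 has covered 42% of the way to its product bond order at the transition state of the exo substituted carbon at oxygen path, and O3-C4 has covered 27% of the way to its product bond order. The transition state of the exo substituted carbon at oxygen path is early.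

The other pair forms C1-C4 and O3-C5. On its endo side, C1-C4 has covered 46% of the way to its product bond order at the transition state of the endo substituted carbon at carbon path, and O3-C5 has covered 40% of the way to its product bond order. The transition state of the endo substituted carbon at carbon path is central. On its exo side, C1-C4 has covered 43% of the way to its product bond order at the transition state of the exo substituted carbon at carbon path, and O3-C5 has covered 42% of the way to its product bond order. At the transition state of the exo substituted carbon at carbon path, C1-C4 and O3-C5 are about equally far along, and the transition state of the exo substituted carbon at carbon path is central.

Now set the barriers side by side, starting with the oxygen pair. The barrier in electronic energy above the separated molecules at ωB97M-V/def2-TZVP//B3LYP-D3(BJ)/def2-SVP in the gas phase of the exo substituted carbon at oxygen path and that of the endo substituted carbon at oxygen path lie 0.0 kcal/mol apart, which counts as about the same. The exo substituted carbon at oxygen path and the endo substituted carbon at oxygen path lie too close to name a winner. The pair at carbon comes next: the barrier in electronic energy above the separated molecules at ωB97M-V/def2-TZVP//B3LYP-D3(BJ)/def2-SVP in the gas phase of the exo substituted carbon at oxygen path lies 1.7 kcal/mol below that of the endo substituted carbon at carbon path. The barrier in electronic energy above the separated molecules at ωB97M-V/def2-TZVP//B3LYP-D3(BJ)/def2-SVP in the gas phase of the exo substituted carbon at oxygen path lies 5.1 kcal/mol below that of the exo substituted carbon at carbon path. The four paths show a range of 5.1 kcal/mol between the lowest and the highest value of the barrier in electronic energy above the separated molecules at ωB97M-V/def2-TZVP//B3LYP-D3(BJ)/def2-SVP in the gas phase in the series.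

Turn now to O3, the atom that bears the negative formal charge in the drawing. In rising order of the charge on O3 at the transition state: the exo substituted carbon at oxygen path, -0.50 e, and the endo substituted carbon at oxygen path, -0.49 e, about the same; the endo substituted carbon at carbon path, -0.44 e; the exo substituted carbon at carbon path, -0.41 e. Does the charge on O3 go along with the barrier here?

Among the four paths, in every pair that differs in both, the lower barrier in electronic energy above the separated molecules at ωB97M-V/def2-TZVP//B3LYP-D3(BJ)/def2-SVP in the gas phase goes with the more negative charge on O3 at the transition state.

Now the reaction energies. In rising order of the reaction energy in electronic energy between the separate, relaxed molecules of the two sides at ωB97M-V/def2-TZVP//B3LYP-D3(BJ)/def2-SVP in the gas phase: the endo substituted carbon at oxygen path, -39.9 kcal/mol, and the exo substituted carbon at oxygen path, -39.9 kcal/mol, about the same; the endo substituted carbon at carbon path, -34.4 kcal/mol, and the exo substituted carbon at carbon path, -34.4 kcal/mol, about the same. Does the reaction energy go along with the barrier here?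

Among the four paths, in every pair that differs in both, the lower barrier in electronic energy above the separated molecules at ωB97M-V/def2-TZVP//B3LYP-D3(BJ)/def2-SVP in the gas phase goes with the lower reaction energy between the separate, relaxed molecules of the two sides; in one further pair the barrier differs though the reaction energy does not.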